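Take a look at the two partners, class, drawn here with their reacting atoms labelled: `O=[C:1]=[C:5](F)F.CCOC(=O)[C:3]#[CH:2]>>CCOC(=O)[C:3]1=[CH:2][C:5](F)(F)[C:1]1=O`. In the ketene, C1 carries the oxygen and C5 carries two fluorine atoms. In the alkyne, C3 carries the ester group and C2 carries a hydrogen. What must change? C5-C2 forms and C1-C3 forms. C5-C1 drops to a single bond, and C3-C2 is drawn triple on the left and double on the right. The product on the right holds a four-membered ring.

As drawn, from left to right, this step is a [2+2] cycloaddition of a ketene with an alkyne to a cyclobutenone.

Now you can ask what is open. How high is the barrier of this step? And is "the barrier" of one saddle point a single number at all, or several?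

We need a footing before any energy: here the level is ωB97M-V/def2-TZVP//B3LYP-D3(BJ)/def2-SVP in the gas phase, energies are told in electronic energy and a barrier is measured from the separated molecules, save where something else is named. On that footing, the step faces a barrier of 11.3 kcal/mol at ωB97M-V/def2-TZVP//B3LYP-D3(BJ)/def2-SVP in the gas phase, in electronic energy, above the separated molecules.

What happens when you change the kind of energy? Begin with the vibrations. Zero-point energy is the vibrational energy that a molecule keeps even in its lowest vibrational state. With that term included, the step shows a barrier of 11.5 kcal/mol at ωB97M-V/def2-TZVP//B3LYP-D3(BJ)/def2-SVP in the gas phase, in electronic energy with zero-point energy, above the separated molecules. Enthalpy comes next, with a barrier of 11.2 kcal/mol at ωB97M-V/def2-TZVP//B3LYP-D3(BJ)/def2-SVP in the gas phase, in enthalpy, above the separated molecules. Then comes free energy, where the step shows a barrier of 22.7 kcal/mol at ωB97M-V/def2-TZVP//B3LYP-D3(BJ)/def2-SVP in the gas phase, in free energy (harmonic, 1 atm), above the separated molecules. What about the low modes? Their other treatment gives a barrier of 24.1 kcal/mol at ωB97M-V/def2-TZVP//B3LYP-D3(BJ)/def2-SVP in the gas phase, in free energy (low modes after Grimme, 1 atm), above the separated molecules. And the standard state? Switching it brings a barrier of 20.8 kcal/mol at ωB97M-V/def2-TZVP//B3LYP-D3(BJ)/def2-SVP in the gas phase, in free energy (harmonic, 1 M), above the separated molecules. With the low modes treated the other way again, you get a barrier of 22.2 kcal/mol at ωB97M-V/def2-TZVP//B3LYP-D3(BJ)/def2-SVP in the gas phase, in free energy (low modes after Grimme, 1 M), above the separated molecules.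

You can follow the same moves at the level of the geometry itself. At B3LYP-D3(BJ)/def2-SVP in the gas phase, free energy (harmonic, 1 atm) in place of electronic energy raises the barrier, counted from the separated molecules, by 11.4 kcal/mol. With the other standard state, at B3LYP-D3(BJ)/def2-SVP in the gas phase, free energy (harmonic, 1 M) in place of electronic energy raises the barrier, counted from the separated molecules, by 9.5 kcal/mol.

Now keep the structures and change the method. Level after level on the same structures (the saddle point and the minima on both sides, from B3LYP-D3(BJ)/def2-SVP), the barrier in electronic energy above the separated molecules in the gas phase reads 6.2 kcal/mol at B3LYP-D3(BJ)/def2-SVP, 4.7 kcal/mol at B3LYP-D3(BJ)/6-31G(d), 11.5 kcal/mol at M06-2X/def2-TZVP, 11.3 kcal/mol at ωB97X-D/6-311+G(d,p) and 11.3 kcal/mol at ωB97M-V/def2-TZVP.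

How does each method stand against the one that made the geometries? From B3LYP-D3(BJ)/def2-SVP to B3LYP-D3(BJ)/6-31G(d)//B3LYP-D3(BJ)/def2-SVP the barrier, counted from the separated molecules, falls by 1.5 kcal/mol; both barriers are in electronic energy in the gas phase. Next, from B3LYP-D3(BJ)/def2-SVP to M06-2X/def2-TZVP//B3LYP-D3(BJ)/def2-SVP the barrier, counted from the separated molecules, rises by 5.3 kcal/mol; both barriers are in electronic energy in the gas phase. For the remaining method, from B3LYP-D3(BJ)/def2-SVP to ωB97X-D/6-311+G(d,p)//B3LYP-D3(BJ)/def2-SVP the barrier, counted from the separated molecules, rises by 5.1 kcal/mol; both barriers are in electronic energy in the gas phase.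

Where does the step lead, then? The step has a -66.9 kcal/mol reaction energy at B3LYP-D3(BJ)/def2-SVP in the gas phase, in electronic energy, between the minima at the two ends of the path. The step also shows a -69.8 kcal/mol reaction energy at ωB97M-V/def2-TZVP//B3LYP-D3(BJ)/def2-SVP in the gas phase, in electronic energy, between the minima at the two ends of the path.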